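In `C=C[C:2]([CH:6]=[CH2:3])=[O:8].C1C[CH:4]=[CH:5]1>>C=C[C:2]1=[CH:6][CH2:3][C@H:5]2CC[C@H:4]2[O:8]1` the carbonyl carbon C2 bears two vinyl groups, one of them made up of C6 and C3, and C4 and C5 of the ring alkene each bear a methylene group of the same four-membered ring. The step drawn here, read from left to right, is a hetero-Diels-Alder reaction of a heterodiene with an alkene.

The left side holds two molecules. The ketone `C=C[C:2](=[O:8])[CH:6]=[CH2:3]` supplies the heterodiene, the chain of O8, C2, C6 and C3, with C3 as its methylene end and O8 as its oxygen end. The alkene is cyclobutene, `[CH:4]1=[CH:5]CC1`, with its double bond between C4 and C5. The right side holds one molecule, `C=C[C:2]1=[CH:6][CH2:3][C@H:5]2CC[C@H:4]2[O:8]1`. Two bonds form. C3-C5 forms between the methylene end of the heterodiene and one alkene carbon, and O8-C4 forms between the carbonyl oxygen and the other. C2-O8 drops to a single bond. C3-C6 drops to a single bond, and C6-C2 rises to a double bond. C5-C4 drops to a single bond. The new ring has six atoms, O8, C2, C6, C3, C5 and C4, and it is fused to the four-membered ring through the carbons C4 and C5. In the product C4 and C5 are drawn as stereocentres, each with one hydrogen, and C3 is a ring methylene carbon.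

Everything here is at B3LYP-D3(BJ)/def2-SVP in the gas phase, the geometries and harmonic frequencies too; in this class two molecules become one; the two reaction energies told here are taken between the separate, relaxed molecules of the two sides, as the product side's energy less the reactant side's; 298.15 K, every species an ideal gas at 1 atm. This step has an electronic reaction energy of -38.9 kcal/mol; in free energy it stands at -21.0 kcal/mol: a correction of +17.9 kcal/mol. The entropy term alone comes to +14.0 kcal/mol: the product is one molecule where two moved and turned freely, and that motion is now vibration; the rest of the correction, +3.9 kcal/mol, is zero-point energy and thermal enthalpy. Across all classes, over 22,021 computed steps in which two molecules become one (none larger than 28 non-hydrogen atoms), the median of the corrections is +18.1 kcal/mol and four in five fall between +16.1 kcal/mol and +19.7 kcal/mol; a step of an unknown class can go by this: add 18.1 kcal/mol to its electronic reaction energy, give or take 2.0 kcal/mol. The margin is too narrow for some kinds of joining, though, whose correction is only about 15 kcal/mol. +19.1 kcal/mol is the median correction of 174 counted steps of this one class; four in five of them lie from +18.3 kcal/mol to +19.8 kcal/mol; the step told here stands under that range. The reaction energy in free energy of a further step of this class is estimated by its electronic reaction energy plus 19.1 kcal/mol, the margin being 0.8 kcal/mol (how far that range reaches from its median); the margins told here describe the correction's spread, not the reaction energy's accuracy. Worked on this step, the rule by the count of molecules gives -20.8 kcal/mol; computed: -21.0 kcal/mol; 0.2 kcal/mol apart, inside the count's margin of 2.0 kcal/mol. Worked with the class's median, -38.9 kcal/mol plus 19.1 kcal/mol comes to -19.8 kcal/mol, 1.2 kcal/mol from the computed -21.0 kcal/mol, outside the class's margin of 0.8 kcal/mol; of the two the rule by the count of molecules lands nearer.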